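For the step `O=C1CC[N+:5](=[CH2:8])[N-:1]1.CCO[C:3]#[CH:2]>>CCO[C:3]1=[CH:2][CH2:8][N:5]2CCC(=O)[N:1]21`, how high is the barrier and what does the transition state look like?

The forecaster thought that the ethoxy group should push electron density onto the terminal carbon C2 and leave C3 electron-poor, with the oxygen lone pair able to stabilize positive charge there. The forecaster judged that C8 should be the electrophilic end of the other molecule, since the adjacent positive nitrogen N5 should pull density away from it. It reasoned that N1 should be the nucleophilic end, with its lone pair partly drained into the neighbouring ring carbonyl. The forecaster inferred that C2 reaching for C8 should be the leading interaction, with N1 approaching C3 later and more loosely. It expected a C8-C2 distance at the transition state shorter than the N1-C3 distance. The forecaster reasoned that the frontier gap should be small, since the alkyne should be strongly electron-rich and C8 quite electrophilic. It concluded that this small gap should keep the barrier down. The forecaster argued that turning two pi bonds into two sigma bonds should release a great deal of energy, so that the transition state should come early, with long forming bonds.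

The step drawn here, read from left to right, is a 1,3-dipolar cycloaddition of an azomethine imine to an alkyne.

Partner A is `[CH2:8]=[N+:5]1CCC(=O)[N-:1]1`, which bears N1, N5 and C8, and partner B is `[CH:2]#[C:3]OCC`, which bears C2 and C3. Partner A carries a ring carbonyl beside N1, a formal positive charge on N5 and a methylene group, C8, doubly bound to N5. Partner B carries the ethoxy group on C3 and a hydrogen on C2. Two bonds form, C8-C2 and N1-C3. The drawn product holds two five-membered rings that share the nitrogen-nitrogen bond. In that product C3 keeps the ethoxy group and a double bond to C2, C8-N5 has dropped to a single bond, and the formal charges on N1 and N5 are gone.

Lengths come ahead of energies, and the product gives the scale for them, with C8-C2 measuring 1.51 Å at the product end of the path and N1-C3 measuring 1.41 Å. The optimised transition state has C8-C2 measuring 2.12 Å at the transition state. The forecast of 2.15 Å for C8-C2 was 0.03 Å too long, which counts as a hit. At the nitrogen end of the new ring, the same structure shows N1-C3 measuring 2.58 Å. The forecast of 2.55 Å for N1-C3 was 0.03 Å too short, which counts as a hit.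

Now the energies. Energies are given in electronic energy at ωB97M-V/def2-TZVP//B3LYP-D3(BJ)/def2-SVP in the gas phase and a barrier is counted from the separated molecules, unless something else is named. How high is the climb to this geometry? The calculation gives a barrier of 5.8 kcal/mol at ωB97M-V/def2-TZVP//B3LYP-D3(BJ)/def2-SVP in the gas phase, in electronic energy, above the separated molecules. The blind forecast of 12.0 kcal/mol for the barrier in electronic energy above the separated molecules at ωB97M-V/def2-TZVP//B3LYP-D3(BJ)/def2-SVP in the gas phase was 6.2 kcal/mol too high. Over the whole step there comes a reaction energy of -65.9 kcal/mol at ωB97M-V/def2-TZVP//B3LYP-D3(BJ)/def2-SVP in the gas phase, in electronic energy, between the separate, relaxed molecules of the two sides.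

What does reaching the transition-state geometry cost each molecule? The electronic distortion energy of partner B at B3LYP-D3(BJ)/def2-SVP in the gas phase, 10.1 kcal/mol, is smaller than that of partner A, 11.3 kcal/mol. Against these costs stands an electronic interaction energy of -21.7 kcal/mol between the two distorted partners at the transition state at B3LYP-D3(BJ)/def2-SVP in the gas phase.

Charges are IAO charges and bond orders are Wiberg bond orders in the IAO basis, at B3LYP-D3(BJ)/def2-SVP. Which way does charge run between the two molecules? Partner B has given up 0.08 e of charge at the transition state, and partner A has taken up 0.08 e of charge at the transition state.

How far have the new bonds come at the transition state? The optimised structure has a C8-C2 bond order of 0.36 at the transition state and an N1-C3 bond order of 0.15. The bonds present from the start show a C8-N5 bond order of 1.41 and a C2-C3 bond order of 2.36. C8-C2 has made 35% of its change in bond order, and N1-C3 has made 14% of its change in bond order. The two forming bonds have made 24% of their change in bond order on average. The pairing of the two new bonds comes out as a synchronicity of 0.58 at the transition state. Along the path C8-C2 changes before N1-C3, and the path has a single stage.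

That leaves the position of the transition state along the path. The blind forecast that the transition state would be early holds: the transition state is early.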